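`CC(C)(C)/[N:7]=[CH:6]/[C:9](C)=[N+:2]=[N-:8]`

What happens to the atoms of this molecule when it closes into a ring, and which bonds change?

Start with the groups at the reacting atoms: a tert-butyl group sits on N7, a hydrogen on C6, and a methyl group on C9. The step as drawn is `CC(C)(C)/[N:7]=[CH:6]/[C:9](C)=[N+:2]=[N-:8]>>CC(C)(C)[n:7]1[cH:6][c:9](C)[n:2][n:8]1`. The step drawn here, read from left to right, is a ring closure of an alpha-diazoimine to a 1,2,3-triazole.

The left side is the open chain `C[C:9](/[CH:6]=[N:7]/C(C)(C)C)=[N+:2]=[N-:8]`. Along that chain, N7 is double-bonded to C6, C6 carries a single bond to C9, C9 is double-bonded to N2, and N2 is double-bonded to N8, the end of the chain. N2 bears a formal positive charge and N8 a formal negative charge. The right side is `C[c:9]1[cH:6][n:7](C(C)(C)C)[n:8][n:2]1`, a five-membered ring with no formal charges. Its ring runs from N7 through C6, C9 and N2 to N8. The one new bond is N7-N8, which joins the imine nitrogen to the end nitrogen of the diazo unit and closes the ring. The drawing shows no pair of atoms losing its bond. With the double bonds of the ring written out, N7-C6 and C9-N2 each drop to a single bond and C6-C9 rises to a double bond.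

The energies are electronic, in the gas phase; each reaction energy is taken between the reactant and the product, each at its lowest located minimum; the geometries come from B3LYP-D3(BJ)/def2-SVP and stay the same at both levels. This step's reaction energy is -24.3 kcal/mol at B3LYP-D3(BJ)/def2-SVP and -29.7 kcal/mol at ωB97M-V/def2-TZVP: a shift of -5.4 kcal/mol. Within the class, over 92 counted steps, the shift has a median of -4.5 kcal/mol, eight of ten from -5.7 kcal/mol to -3.9 kcal/mol; among those counted, this step lies inside that span. Given a further step of the class, its reaction energy at B3LYP-D3(BJ)/def2-SVP less 4.5 kcal/mol stands for the one at ωB97M-V/def2-TZVP, usually to within 1.2 kcal/mol, that span's farthest reach from its median; that margin is on the change of level alone. This step by the rule: -24.3 kcal/mol less 4.5 kcal/mol comes to -28.8 kcal/mol; the calculation at ωB97M-V/def2-TZVP has -29.7 kcal/mol, a gap of 0.9 kcal/mol, inside the margin.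

How often such an estimate holds was counted on some computed cases of the class; for further cases it may hold less often.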